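How high is the climb when the carbonyl oxygen of this ylide closes onto its own methylene end? Here is the step as drawn: `C[N+:5](=[CH2:7])[C-:9](C#N)[C:8](C)=[O:6]>>C[N:5]1[CH2:7][O:6][C:8](C)=[C:9]1C#N`. As drawn, from left to right, this step is a ring closure of an acyl azomethine ylide to a 4-oxazoline.

Look at the left side with me. N5 carries a methyl group, a double bond to the methylene carbon C7 and a single bond to C9. C9 holds the formal negative charge and bears the cyano group and the carbonyl carbon C8, and C8 bears a methyl group and O6. Now the right side: what has to change? One new bond appears: C7-O6 forms. Nothing breaks outright. N5-C7 drops to a single bond, C8-O6 drops to a single bond, and C9-C8 rises to a double bond. The product holds a five-membered ring.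

That leaves you with open questions. How close are the two atoms at the saddle point, and how far has each bond moved? Bond orders are Wiberg bond orders in the IAO basis and charges are IAO charges, at B3LYP-D3(BJ)/def2-SVP.

Start with the new bond. The calculation has a C7-O6 distance of 2.05 Å at the transition state, and then a C7-O6 distance of 1.45 Å at the product end of the path. How far has its bond order come? C7-O6 has made 34% of its change in bond order at the transition state, with C7-O6 with a bond order of 0.37. And the three other bonds? Around the forming ring you find C9-C8 with a bond order of 1.34, N5-C7 with a bond order of 1.45 and C8-O6 with a bond order of 1.46.

What charge do the two meeting atoms carry? The reactant has -0.19 e on C7 at the reactant end of the path and -0.47 e on O6. The saddle point has -0.02 e on C7 at the transition state and -0.44 e on O6.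

Where does that place the saddle point between reactant and product? This is an early transition state, and the path has a single stage.

Now you can ask about the energy. Energies are given in free energy (harmonic, 1 atm) at ωB97M-V/def2-TZVP//B3LYP-D3(BJ)/def2-SVP in the gas phase, unless something else is named, and a barrier is counted from the minimum at the reactant end of the path. The climb comes out as a 7.9 kcal/mol barrier in free energy (harmonic, 1 atm) above the minimum at the reactant end of the path at ωB97M-V/def2-TZVP//B3LYP-D3(BJ)/def2-SVP in the gas phase. And where does the step end? It ends with a -7.7 kcal/mol reaction energy in free energy (harmonic, 1 atm) between the minima at the two ends of the path at ωB97M-V/def2-TZVP//B3LYP-D3(BJ)/def2-SVP in the gas phase.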